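Which bonds have to be made and broken as you read this reaction from left to right: `CO[C:7]1=[CH:2][C@@H:5]2[C:8](=O)[O:3][C@H:1]1[C:6](c1ccccc1)=[CH:10]2>>O=[C:8]=[O:3].CO[c:7]1[cH:1][c:6](-c2ccccc2)[cH:10][cH:5][cH:2]1`? As drawn, from left to right, this step is a retro-Diels-Alder loss of carbon dioxide from the bicyclic adduct of a 2-pyrone and an alkyne. The two bonds that break are C5-C8 and C1-O3, and no bond forms between atoms that stand apart in the reactant. What is that reactant? Take `CO[C:7]1=[CH:2][C@@H:5]2[C:8](=O)[O:3][C@H:1]1[C:6](c1ccccc1)=[CH:10]2`: C1 and C5 are bridgeheads, each bearing one hydrogen, and three bridges of two atoms join them. One bridge is C7 and C2, a second is C6 and C10, and the third is O3 and C8. That third bridge is a cyclic ester: O3 is bonded to C1, C8 is bonded to C5, and C8 carries the carbonyl oxygen. The carbon atoms C1, C7, C2, C5, C10 and C6 make up a six-membered ring with two double bonds, C2-C7 and C10-C6. What sits on those ring atoms? C7 bears a methoxy group, C6 bears a phenyl group, and C2 and C10 bear one hydrogen each. And what do the two breaking bonds leave behind? O3-C8 rises to a double bond, and C8 with its two oxygens departs as carbon dioxide, `O=C=O`. In the six-membered ring, C5-C10, C5-C2, C6-C1 and C1-C7 gain double-bond character. What is new in `CO[c:7]1[cH:2][cH:5][cH:10][c:6](-c2ccccc2)[cH:1]1` is its benzene ring, where C1 and C5 now have hydrogen as their sole substituent and C1 stands between C7 and C6. Gas phase, electronic energies, barriers from the reactant at its lowest located minimum; the geometries come from B3LYP-D3(BJ)/def2-SVP. Between B3LYP/def2-SVP and B3LYP-D3(BJ)/def2-SVP this step's barrier moves by -0.4 kcal/mol: from 17.9 kcal/mol to 17.5 kcal/mol. The class's own record, 357 steps computed alike: a median move of -0.4 kcal/mol, eight of ten from -0.7 kcal/mol to -0.1 kcal/mol: this step lies inside that span. What carries over to a next step computed alike is the barrier at B3LYP/def2-SVP plus the class's median, with an allowance of 0.3 kcal/mol, as an estimate of the barrier at B3LYP-D3(BJ)/def2-SVP: the sum lay that near in eight of ten or more of the steps counted. Left as it stands, this step's 17.9 kcal/mol at B3LYP/def2-SVP lies 0.4 kcal/mol from its barrier at B3LYP-D3(BJ)/def2-SVP; adding the median gives 17.5 kcal/mol and leaves 0.0 kcal/mol: within the allowance. This step belongs to the 357 steps counted.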